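The ring of atoms in which the bonds change can be read from the labels of `[CH:4]#[N+:8][NH-:7].c1ccc([C:1]#[CH:5])nc1>>c1ccc(-[c:1]2[cH:4][n:8][nH:7][cH:5]2)nc1`: at the saddle point it has five atoms, C4, N8 and N7 from one molecule and C1 and C5 from the other. The step drawn here, read from left to right, is a 1,3-dipolar cycloaddition of a nitrile imine to an alkyne. The nitrile imine is `[CH:4]#[N+:8][NH-:7]`, an open chain of three heavy atoms. Its carbon end, C4, bears one hydrogen and is joined by a triple bond to N8, the central atom of the chain, which bears no hydrogen and carries the formal positive charge. The nitrogen end, N7, is joined to N8 by a single bond, bears one hydrogen and carries the formal negative charge. The alkyne is `c1ccc([C:1]#[CH:5])nc1`. Its triple bond joins C5, which bears one hydrogen, to C1, which bears a pyridine ring. That ring has six members, and C1 is attached to the ring carbon next to the ring nitrogen. Two bonds form in this step. C4-C1 is a new bond between the carbon end of the nitrile imine and the alkyne carbon that bears the pyridine ring. N7-C5 is a new bond between the nitrogen end of the nitrile imine and the alkyne carbon that bears hydrogen. In a Kekulé drawing of the product, C4-N8 drops to a double bond from the triple bond of the chain, and C1-C5 drops to a double bond from the triple bond of the alkyne. The product, `c1ccc(-[c:1]2[cH:4][n:8][nH:7][cH:5]2)nc1`, holds a new five-membered ring with two adjacent nitrogens and no formal charges: C4, C5 and N7 each keep their hydrogen, N8 bears none, and C1 bears the pyridine ring. Counted from the separated molecules; in this class two molecules meet at the saddle point; all at B3LYP-D3(BJ)/def2-SVP, geometries and harmonic frequencies too, as ideal gases at 298.15 K and 1 atm each. Added here are the changes in zero-point energy and thermal enthalpy and the entropy term, which is minus the temperature times the change in entropy. This reaction's barrier: 3.9 kcal/mol in electronic energy, 15.9 kcal/mol in free energy; the correction is +12.0 kcal/mol. The entropy term alone comes to +11.5 kcal/mol: at the saddle point two molecules move as one unit, and free motion has turned into vibration. Four in five of 108 counted reactions of the class show a correction from +11.3 kcal/mol to +13.9 kcal/mol, median +12.3 kcal/mol; here it lies inside that range. For a further reaction of the class: its electronic barrier plus 12.3 kcal/mol, margin 1.6 kcal/mol: enough in at least four of five counted reactions. Here: 16.2 kcal/mol by the sum, 15.9 kcal/mol by the calculation: 0.3 kcal/mol apart, inside the margin.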